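On the ring side the two reacting carbons carry a methyl group and a hydrogen; on the alkene side they carry an aldehyde group and a trifluoromethyl group: `C[c:8]1[n:6][n:2][cH:1][n:7][n:4]1.O=C/[CH:10]=[CH:9]/C(F)(F)F>>C[C@:8]12[N:6]=[N:2][C@H:1]([N:7]=[N:4]1)[C@H:9](C(F)(F)F)[C@H:10]2C=O`. The step drawn here, read from left to right, is a Diels-Alder reaction of an azine with an alkene.

The azine `C[c:8]1[n:6][n:2][cH:1][n:7][n:4]1` is a six-membered ring of four nitrogens and two carbons. Going round it, C8 holds the methyl group and is bonded to N6 and N4; N6 is bonded to N2, N2 to C1, C1 to N7, and N7 to N4. C1 holds the one ring hydrogen. The alkene `O=C/[CH:10]=[CH:9]/C(F)(F)F` has its double bond between C10 and C9. C10 holds the aldehyde group and one hydrogen; C9 holds the trifluoromethyl group and one hydrogen.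

Two bonds form. C8-C10 joins the ring carbon with the methyl group to the alkene carbon with the aldehyde group, and C1-C9 joins the ring carbon with the hydrogen to the alkene carbon with the trifluoromethyl group. C10-C9 drops to a single bond. Each of the ring bonds C8-N4, C8-N6, N7-C1 and N2-C1 drops to a single bond. N4-N7 rises to a double bond, and so does N6-N2. Every atom of both molecules stays in the product.

The product `C[C@:8]12[N:6]=[N:2][C@H:1]([N:7]=[N:4]1)[C@H:9](C(F)(F)F)[C@H:10]2C=O` is a bridged cage with C8 and C1 as bridgeheads, joined by three two-atom bridges: N6-N2, N4-N7 and C10-C9. C8 and C1 now have four single bonds each, C8 with its methyl group and C1 with its hydrogen; the aldehyde group stays on C10 and the trifluoromethyl group on C9.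

Geometries from B3LYP-D3(BJ)/def2-SVP; on them electronic energies in the gas phase, barriers from the separated molecules. The barrier of this step: 10.8 kcal/mol at B3LYP-D3(BJ)/def2-SVP; 15.6 kcal/mol at ωB97M-V/def2-TZVP; the move, +4.8 kcal/mol. The 221 steps of its class computed alike show +4.2 kcal/mol in the median for that change, eight of ten between +3.2 kcal/mol and +6.0 kcal/mol: this step lies inside that span. In eight of ten or more of these steps the class's median, added to the barrier at B3LYP-D3(BJ)/def2-SVP, gave the barrier at ωB97M-V/def2-TZVP to within 1.8 kcal/mol: on a next step of the class computed alike allow for that much. On this step itself 10.8 kcal/mol with the median added gives 15.0 kcal/mol, 0.6 kcal/mol from the 15.6 kcal/mol at ωB97M-V/def2-TZVP: within that allowance.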